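I begin at the moving part, a carbonyl carbon bonded to a ring nitrogen. The first drawing is `c1(c(ccc(c1)CN1CC(C1)C(=O)O)-c1nc2c(c[c:4](cc2)[C:1]([N:3]2[CH2:6]SC[CH2:2]2)=[O:5])s1)F`, compound P, and there that bond is C1-N3. The second is `C(OC(N1CSC[C@H:7]1[C:11]([N:9]1[C@H:10](C=O)CS[CH2:12]1)=[O:8])=O)c1ccccc1`, compound Q, and there it is C11-N9. Each shows a turn about the bond from carbon to nitrogen in a tertiary amide. Each nitrogen sits in a five-membered ring that also holds a sulfur atom. A neural network potential named OrbMol v2 yielded both geometries and energies. I compare the drawings before I read any result. In each ring, one carbon on the nitrogen is a methylene bonded to the sulfur: C6 in compound P, C12 in compound Q. The other neighbours part ways. C2 is a methylene bonded to a second ring methylene, while C10 is a ring carbon carrying an aldehyde group. The carbonyl carbons have different partners too. C4 belongs to the benzene ring of a fused aromatic system that contains a thiazole ring. C7 is a saturated ring carbon in a second sulfur ring, and the nitrogen of that ring carries a benzyl carbamate group. Compound P also has a fluorine on a further benzene ring, then a four-membered nitrogen ring bearing a carboxylic acid.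

I take compound P first and follow the two ring carbons on the nitrogen. At the outset C2 of compound P stands on the side of O5, and at the finish C6 does. The dihedral angle O5-C1-N3-C2 of compound P is about -5° at the outset, 60° at the top and about 150° at the finish. At the outset the torsion angle O5-C1-N3-C6 of compound P is about -145°, at the top -62°, at the finish about 5°. At the top both groups on N3 of compound P lean toward O5, one on each face of the carbonyl plane. Now I check the bonds and the nitrogen. At the top C1-N3 of compound P comes to 1.45 Å; it is 1.38 Å at the outset and 1.38 Å at the finish. At the top the sum of the three bond angles at N3 of compound P comes to about 335°; it is 349° at the outset and 351° at the finish. At the top C1-C4 of compound P comes to 1.49 Å; it is 1.50 Å at the outset and 1.50 Å at the finish. C1-O5 of compound P is 1.22 Å at the outset, 1.21 Å at the top and 1.22 Å at the finish. A turn about C4-C1 of compound P comes with the motion. Then I turn to the energies. Barriers count from the starting form, in gas-phase electronic energy. I read an 11.9 kcal/mol barrier for compound P. Each barrier comes from one starting conformer only. End minus start of compound P is 0.8 kcal/mol, too little to call one the lower.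

I repeat the same reading for compound Q. The side of O8 of compound Q is held by C10 at the outset and by C12 at the finish. At the outset the dihedral angle O8-C11-N9-C12 of compound Q is about 175°, at the top 74°, at the finish about 5°. At the top the torsion O8-C11-N9-C10 of compound Q comes to -51°; it is about 25° at the outset and about -170° at the finish. At the top C10 and C12 of compound Q straddle the carbonyl plane and lean toward O8. C11-N9 of compound Q moves from 1.37 Å through 1.44 Å at the top to 1.36 Å. The angle sum at N9 of compound Q is 355° at the outset, about 335° at the top and 360° at the finish. C11-O8 of compound Q is 1.21 Å at the outset, 1.20 Å at the top and 1.21 Å at the finish. At the top C11-C7 of compound Q comes to 1.52 Å; it is 1.53 Å at the outset and 1.53 Å at the finish. The energy profile gives a saddle point 17.3 kcal/mol above the start for compound Q. The end of compound Q lies 4.0 kcal/mol above the start. I also note a barrier of 13.3 kcal/mol for the way back of compound Q.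

Which barrier stands taller? The barrier of compound Q is 5.4 kcal/mol higher than that of compound P. I hold that figure against the two drawings again. The molecules differ in more than the groups next to the axis. I also write down the extent of the search. A single saddle point was located for each molecule, and others may exist. My last note concerns the numbers themselves. The potential imitates ωB97M-V in def2-TZVPD.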